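`C=C/[CH:1]=[C:8](N(C)C)\[CH:5]=[CH:3]/[CH3:7]`

A: C1 carries a vinyl group and is bonded to C8, which bears the dimethylamino group. C7 is the methyl carbon at the other end of the chain through C3 and C5. The step as drawn: `C=C/[CH:1]=[C:8](N(C)C)\[CH:5]=[CH:3]/[CH3:7]>>C=C[CH2:1]/[C:8](N(C)C)=[CH:5]\[CH:3]=[CH2:7]`.

B: Which bonds must change?

A: H7-C7 breaks and H7-C1 forms.

A: The step drawn here, read from left to right, is a [1,5]-sigmatropic hydrogen shift.

B: What would one expect from the structures?

A: The forecaster reasoned that the step would cut the vinyl group off from the conjugated chain. It also reasoned that an internal double bond would give way to a terminal one. Both losses should make the step uphill. For the barrier, the forecaster pictured a chain bent into a cycle and a strong carbon-hydrogen bond partly broken. The amino lone pair should lower that barrier a little. The uphill direction should push the transition state later and raise the barrier again.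

B: How high is the saddle point, then?

A: Unless something else is named, barriers are counted from the reactant at its lowest located minimum and given in electronic energy, in the gas phase, at ωB97M-V/def2-TZVP//B3LYP-D3(BJ)/def2-SVP. The calculation gives the saddle point a barrier that comes to 41.2 kcal/mol above the reactant at its lowest located minimum, in electronic energy at ωB97M-V/def2-TZVP//B3LYP-D3(BJ)/def2-SVP in the gas phase. The blind forecast of 32.0 kcal/mol for the barrier in electronic energy above the reactant at its lowest located minimum at ωB97M-V/def2-TZVP//B3LYP-D3(BJ)/def2-SVP in the gas phase lies 9.2 kcal/mol under the calculated value.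

B: And beyond the bare electronic energy?

A: Next comes a barrier that comes to 38.0 kcal/mol above the reactant at its lowest located minimum, in electronic energy with zero-point energy at ωB97M-V/def2-TZVP//B3LYP-D3(BJ)/def2-SVP in the gas phase. Then stands a barrier that comes to 37.5 kcal/mol above the reactant at its lowest located minimum, in enthalpy at ωB97M-V/def2-TZVP//B3LYP-D3(BJ)/def2-SVP in the gas phase. The harmonic treatment brings a barrier that comes to 38.5 kcal/mol above the reactant at its lowest located minimum, in free energy (harmonic, 1 atm) at ωB97M-V/def2-TZVP//B3LYP-D3(BJ)/def2-SVP in the gas phase.

B: What does the treatment of low modes after Grimme do?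

A: It gives each vibration an entropy between that of a harmonic oscillator and that of a free rotor, the softer vibrations lying closer to the rotor, while zero-point energy and enthalpy stay harmonic. It leaves a barrier that comes to 38.5 kcal/mol above the reactant at its lowest located minimum, in free energy (low modes after Grimme, 1 atm) at ωB97M-V/def2-TZVP//B3LYP-D3(BJ)/def2-SVP in the gas phase.

B: And the standard state?

A: The two counterparts are a barrier that comes to 38.5 kcal/mol above the reactant at its lowest located minimum, in free energy (harmonic, 1 M) at ωB97M-V/def2-TZVP//B3LYP-D3(BJ)/def2-SVP in the gas phase and a barrier that comes to 38.5 kcal/mol above the reactant at its lowest located minimum, in free energy (low modes after Grimme, 1 M) at ωB97M-V/def2-TZVP//B3LYP-D3(BJ)/def2-SVP in the gas phase.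

B: From where else can the count start?

A: The path begins at a minimum of its own, and from there the calculation has a barrier that comes to 36.4 kcal/mol above the minimum at the reactant end of the path, in electronic energy at ωB97M-V/def2-TZVP//B3LYP-D3(BJ)/def2-SVP in the gas phase.

B: Where does the step lead?

A: The path ends with a 1.7 kcal/mol reaction energy between the minima at the two ends of the path, in electronic energy at ωB97M-V/def2-TZVP//B3LYP-D3(BJ)/def2-SVP in the gas phase. Beside it stands a 3.5 kcal/mol reaction energy between the minima at the two ends of the path, in electronic energy at B3LYP-D3(BJ)/def2-SVP in the gas phase. The step also has a 3.9 kcal/mol reaction energy between the reactant and the product, each at its lowest located minimum, in electronic energy at ωB97M-V/def2-TZVP//B3LYP-D3(BJ)/def2-SVP in the gas phase. The blind forecast of 7.0 kcal/mol for the reaction energy in electronic energy between the reactant and the product, each at its lowest located minimum at ωB97M-V/def2-TZVP//B3LYP-D3(BJ)/def2-SVP in the gas phase lies 3.1 kcal/mol over the calculated value.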